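For the reaction `C/[N+:3]([CH2-:9])=[CH:4]\C#N.CC(=O)O[CH:5]=[CH2:8]>>CC(=O)O[C@@H:5]1[CH2:9][N:3](C)[C@@H:4](C#N)[CH2:8]1`, which bonds change between which atoms, and what barrier do two kinds of calculation give for this step?

C4-C8 and C9-C5 have to be made, C8-C5 and N3-C4 drop to single bonds, and no bond breaks outright. The step drawn here, read from left to right, is a 1,3-dipolar cycloaddition of an azomethine ylide to an alkene.

In the ylide, N3 is the middle atom of the three-atom unit. It bears a formal positive charge and a methyl group. C9 is a methylene end with a formal negative charge, joined to N3 by a single bond as drawn. C4 is the other end, doubly bonded to N3 as drawn, and it bears one hydrogen and the cyano group. The alkene is vinyl acetate. C5 bears one hydrogen and the oxygen of the acetate group, and C8 is the terminal methylene end. The labels pair the ends of the two molecules: the carbon with the cyano group is joined to the terminal methylene end of the alkene, and the methylene end of the ylide is joined to the carbon with the acetate oxygen. The transition state of the step has the exo shape.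

The product holds a new five-membered ring of N3, C4, C8, C5 and C9, a pyrrolidine with no formal charges. Its nitrogen N3 is a tertiary amine nitrogen with a methyl group, C4 bears the cyano group and C5 the acetate group, and both of these carbons are drawn as stereocentres.

Geometries from B3LYP-D3(BJ)/def2-SVP; on them electronic energies in the gas phase, barriers from the complex of the two partners. From the separated molecules this step's barrier at B3LYP-D3(BJ)/def2-SVP reads -1.1 kcal/mol: the minus sign means that the saddle point lies below them; they first bind to a complex 7.5 kcal/mol below them, and from that complex the barriers here are counted. Keep basis-set superposition in mind: with a double-zeta basis, partners that sit close use each other's basis functions, so the complex and the saddle point both come out a few kcal/mol too low relative to the separated molecules. From B3LYP-D3(BJ)/def2-SVP to B3LYP-D3(BJ)/def2-TZVP this step's barrier goes from 6.4 kcal/mol to 7.5 kcal/mol: by +1.1 kcal/mol. That move has a median of +1.4 kcal/mol in its class (308 steps computed alike) and runs from +0.8 kcal/mol to +1.9 kcal/mol in eight of ten: this step lies inside that span. The barrier at B3LYP-D3(BJ)/def2-SVP with the class's median added came within 0.6 kcal/mol of the barrier at B3LYP-D3(BJ)/def2-TZVP in eight of ten or more of these steps: allow for as much on a next step of the class. For this step the sum is 7.8 kcal/mol and the barrier at B3LYP-D3(BJ)/def2-TZVP 7.5 kcal/mol: 0.3 kcal/mol apart, within the allowance; with nothing added the two barriers lie 1.1 kcal/mol apart; this step is one of the 308 steps counted.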